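Which bonds change in the step `CC[C:8](=O)[O:9]/[C:7](C)=[CH:1]\[C:3](C)=[N:2]\C>>CC[C:8](=O)[N:2](C)/[C:3](C)=[CH:1]\[C:7](C)=[O:9]`, and what sits at its reacting atoms? As drawn, from left to right, this step is a 1,5-shift of an acyl group from oxygen to nitrogen. C8 is the acyl carbon: it carries a doubly bonded oxygen and an ethyl group, and in the reactant `CC[C:8](=O)[O:9]/[C:7](C)=[CH:1]\[C:3](C)=[N:2]\C` its third bond runs to O9. O9 sits on C7, which bears a methyl group and is double-bonded to C1. C1 carries one hydrogen and links C7 to C3. C3 bears a methyl group and is double-bonded to N2, whose other substituent is a methyl group. In the step, N2-C8 forms and O9-C8 breaks. C7-O9 rises to a double bond, and C1-C7 drops to a single bond. C3-C1 rises to a double bond, and N2-C3 drops to a single bond. In the product `CC[C:8](=O)[N:2](C)/[C:3](C)=[CH:1]\[C:7](C)=[O:9]`, N2 bears three carbon groups: the methyl group, the acyl carbon C8 and C3. C7 is a ketone carbon carrying its methyl group and C1. No structure was relaxed in a solvent model: each such model acts on the gas-phase geometries as they are; the level is B3LYP-D3(BJ)/def2-SVP throughout, and the kind of energy is electronic; each barrier stands above the reactant at its lowest located minimum. This step's barrier stands at 5.3 kcal/mol in the gas phase and at 3.9 kcal/mol in a conductor-like polarizable continuum model of toluene: a change of -1.4 kcal/mol. Looking at all 155 counted steps of this class, eight of ten shifts lie from -1.5 kcal/mol to -0.2 kcal/mol, around a median of -0.9 kcal/mol; this step, itself counted, lies within that span. If a further step of this class is in question, to get the barrier in the conductor-like model of toluene, take 0.9 kcal/mol off the one in the gas phase; the margin on that is 0.7 kcal/mol, the farthest that the span runs from its median; the margin takes up the spread of the shift: how near a continuum model comes to a real solvent is another matter; more than half of the median shift is margin here (0.7 kcal/mol of 0.9 kcal/mol): the direction carries to a further step, the size much less so. This step's barrier by the rule is 5.3 kcal/mol less 0.9 kcal/mol, which is 4.4 kcal/mol; computed in the conductor-like model of toluene, the barrier is 3.9 kcal/mol, a distance of 0.5 kcal/mol, inside the margin; with nothing taken off the gap would be 1.4 kcal/mol.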